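`[CH2:4]=[CH2:8].O=[N+]([O-])c1cccc([C:7](=[O:10])[O:9][OH:2])c1>>[CH2:4]1[CH2:8][O:2]1.O=[N+]([O-])c1cccc([C:7]([OH:10])=[O:9])c1`

`CC(=O)O[CH:8]=[CH2:4].O=[N+]([O-])c1cccc([C:7](=[O:10])[O:9][OH:2])c1>>CC(=O)O[C@H:8]1[CH2:4][O:2]1.O=[N+]([O-])c1cccc([C:7]([OH:10])=[O:9])c1`

The two reactions shown share their class: either one, taken from left to right as drawn, is an epoxidation of an alkene by a peracid (the Prilezhaev reaction).

Both reactions have the same peracid on the left-hand side and the same carboxylic acid on the right-hand side. In the peracid, C7 carries O10 by a double bond and O9 by a single bond, O9 is joined to O2, and O2 bears H2. Beside the peracid, the hydrogen member has ethene, with a double bond between C4 and C8; the acetoxy member has ethene with an acetoxy group on C8. Beside the carboxylic acid, the right-hand side of each reaction has an epoxide: a three-membered ring of C4, C8 and O2. In both reactions three bonds are new on the right-hand side: C4-O2, C8-O2 and H2-O10. Two are gone: O2-H2 and O2-O9. C4-C8 drops to a single bond, C7-O10 drops to a single bond, and O9-C7 rises to a double bond. The one group changed is the substituent on C8: a hydrogen atom in the hydrogen member, and in the acetoxy member an acetoxy group, bonded to C8 through its ester oxygen. On the left-hand side that group stands on C8, an atom whose bonds change, with C4 next to it across the double bond. On the right-hand side it stands on the same atom, now a ring carbon bonded to O2 and C4.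

At neither level is a structure relaxed again: reactants and products stand as optimised at B3LYP-D3(BJ)/def2-SVP; either member's reaction energy is a difference between the separate, relaxed molecules of the two sides: right-hand side less left-hand side; lower means more negative or less positive, and a lower member is named only where the two differ by more than 1.0 kcal/mol; gas phase and electronic energy are common to the four reaction energies.

The hydrogen member has a reaction energy of -53.7 kcal/mol at M06-2X/def2-TZVP, the acetoxy member one of -55.0 kcal/mol: the acetoxy member is lower in reaction energy by 1.3 kcal/mol.

The hydrogen member's reaction energy at ωB97M-V/def2-TZVP amounts to -49.5 kcal/mol, the acetoxy member's to -52.0 kcal/mol: the acetoxy member is lower in reaction energy by 2.5 kcal/mol.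

Run the acetoxy member's reaction forwards and the hydrogen member's backwards, on paper: the energy of that exchange is the acetoxy member's reaction energy less the hydrogen member's.

From M06-2X/def2-TZVP to ωB97M-V/def2-TZVP, +4.2 kcal/mol is the shift of the hydrogen member's reaction energy and +3.0 kcal/mol that of the acetoxy member's; the difference between the two changes by 1.2 kcal/mol, from -1.3 kcal/mol to -2.5 kcal/mol.

Within the class (756 counted pairs from 492 reactions), one reaction energy shifts by 3.1 kcal/mol and a pair's difference by 0.2 kcal/mol (median sizes); in eight pairs out of ten the difference changes by 0.4 kcal/mol at most; for the 420 pairs that can be ranked at M06-2X/def2-TZVP, the ranking at ωB97M-V/def2-TZVP is the same in 391, reversed in none and too close to call in 29; this pair was itself counted for the class.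

Given a further pair from this class, the difference at M06-2X/def2-TZVP is kept as the estimate at ωB97M-V/def2-TZVP, with 0.4 kcal/mol either way covering eight cases out of ten; the lower member stays the lower in 391 of 420 pairs that can be ranked; for a single reaction energy the median shift is 3.1 kcal/mol: at least twice a difference's 0.2 kcal/mol; the accuracy of either level is not what these counts test.

Held against that rule, this pair's difference changes by 1.2 kcal/mol, outside the rule's 0.4 kcal/mol; the ranking is the same both times: the acetoxy member lies lower at M06-2X/def2-TZVP and at ωB97M-V/def2-TZVP.

How often such an estimate holds was counted on some computed cases of the class; for further cases it may hold less often.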